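`CO[C@@H]1[C@@H]([N+](=O)[O-])[C@@H:9]2[C:7](=O)[O:5][C@H:1]1[CH:8]=[CH:3]2>>O=[C:7]=[O:5].CO[C@@H]1[C@@H]([N+](=O)[O-])[CH:9]=[CH:3][CH:8]=[CH:1]1`

`CC[C@H]1[C@H]([N+](=O)[O-])[C@H:9]2[C:7](=O)[O:5][C@@H:1]1[CH:8]=[CH:3]2>>O=[C:7]=[O:5].CC[C@H]1[C@H]([N+](=O)[O-])[CH:9]=[CH:3][CH:8]=[CH:1]1`

One class holds both reactions shown: taken from left to right as drawn, either one is a retro-Diels-Alder loss of carbon dioxide from the bicyclic adduct of a 2-pyrone and an alkene.

Both reactions share one set of labelled atoms and one bicyclic frame: the bridgehead carbons C1 and C9 are joined by three bridges of two atoms each, namely C7 and O5, C8 and C3, and a pair of unlabelled ring carbons, of which the one bonded to C9 bears the nitro group. This single molecule is the left-hand side of each member. The right-hand side of each holds two molecules: carbon dioxide, made up of C7, O5 and the carbonyl oxygen on C7, and a six-membered carbon ring. Two bonds are gone on the right-hand side: C9-C7 breaks, and C1-O5 breaks. O5-C7 rises to a double bond. In the carbon ring, C9-C3 rises to a double bond, C8-C1 rises to a double bond, and C3-C8 drops to a single bond. The one changed group sits on the unlabelled ring carbon bonded to C1: the methoxy member carries a methoxy group there, the ethyl member an ethyl group. On both sides of each reaction, this group stands next to C1, an atom whose bonds change.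

A reaction energy is, for both members, the difference between the separate, relaxed molecules of the two sides, left-hand side subtracted from right-hand side; reactants and products keep the structures optimised at B3LYP-D3(BJ)/def2-SVP, at whichever level their energy is computed; what is compared throughout is the electronic reaction energy in the gas phase; which member has the lower, that is the more negative, reaction energy is said only for differences above 1.0 kcal/mol.

The methoxy member has a reaction energy of -10.6 kcal/mol at B3LYP/def2-SVP, the ethyl member one of -9.3 kcal/mol; the methoxy member's reaction energy is the lower of the two, by 1.3 kcal/mol.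

For the reaction energy at B3LYP-D3(BJ)/def2-SVP the calculation returns -4.4 kcal/mol for the methoxy member and -3.1 kcal/mol for the ethyl member, so that the methoxy member lies 1.3 kcal/mol lower.

Run the ethyl member's reaction forwards and the methoxy member's backwards, on paper: the energy of that exchange is the ethyl member's reaction energy less the methoxy member's.

The methoxy member's reaction energy shifts by +6.2 kcal/mol between B3LYP/def2-SVP and B3LYP-D3(BJ)/def2-SVP; the ethyl member's shifts by +6.2 kcal/mol; the difference is +1.3 kcal/mol both times: unchanged to the tenth.

Within the class (115 counted pairs from 117 reactions), signs aside, the median is 6.0 kcal/mol for a reaction energy's shift and 0.2 kcal/mol for a difference's change, and 0.6 kcal/mol bounds the change in eight pairs out of ten; ranking is possible at B3LYP/def2-SVP for 59 pairs: at B3LYP-D3(BJ)/def2-SVP the ranking comes out the same in 47, opposite in none, too close to call in 12; the pairs counted for the class include this pair.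

For one more pair from the class, the difference at B3LYP-D3(BJ)/def2-SVP can be put equal to the one at B3LYP/def2-SVP, a rule that is off by 0.6 kcal/mol or less eight times out of ten; of the 59 ranked pairs the ranking survives in 47; single reaction energies are shifted at least twice as much, 6.0 kcal/mol against 0.2 kcal/mol in the median; the accuracy of either level is not what these counts test.

The rule holds exactly here: the difference is the same to the tenth at both settings; at B3LYP/def2-SVP as at B3LYP-D3(BJ)/def2-SVP, the lower reaction energy belongs to the methoxy member.

How often such an estimate holds was counted on some computed cases of the class; for further cases it may hold less often.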